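In `Fc1cc(F)cc(-c2cc[c:5]([N+:4]#[C-:8])cc2)c1>>Fc1cc(F)cc(-c2cc[c:5]([C:8]#[N:4])cc2)c1` one bond has to be made and one has to be broken: C5-C8 forms and C5-N4 breaks. The step drawn here, read from left to right, is a rearrangement of an isocyanide to a nitrile.

On the left stands a biaryl, two benzene rings joined by a single bond between ring carbons. One ring carries two fluorines, each meta to that biaryl link. The other ring carries a single substituent, para to the link, and that substituent is the isocyano group. Within this group the ring carbon C5 is bonded to N4, and N4 is triple-bonded to C8. C8 is the end atom of the group and has no further neighbour. As drawn, N4 carries a formal plus charge and C8 a formal minus charge. On the right stands the nitrile, with a cyano group para to the biaryl link. In this group C5 is bonded to C8, and C8 is triple-bonded to N4. Now N4 is the end atom, with a lone pair in the usual drawing, and the group carries no formal charges. C5 bears no hydrogen on either side, and its two ring neighbours are carbons that each bear one hydrogen. As a bench chemist I read the two molecules as isomers, with the same atoms on the left and on the right.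

Electronic energies in the gas phase are used throughout; one set of geometries, optimised at B3LYP-D3(BJ)/def2-SVP, serves both levels; reaction energies are differences between the reactant and the product, each at its lowest located minimum. From B3LYP-D3(BJ)/def2-SVP to ωB97M-V/def2-TZVP this step's reaction energy goes from -19.2 kcal/mol to -19.7 kcal/mol: a shift of -0.5 kcal/mol. Over 192 counted steps of this class, the median shift is -0.5 kcal/mol and eight of ten fall between -0.6 kcal/mol and -0.3 kcal/mol; this step is among those counted and lies inside that span. On a further step of the class, take 0.5 kcal/mol off its reaction energy at B3LYP-D3(BJ)/def2-SVP to estimate the one at ωB97M-V/def2-TZVP, allowing 0.2 kcal/mol, as far as that span reaches from the median; the margin is on the shift between the two levels alone, not on how accurate either level is. On this step -19.2 kcal/mol less 0.5 kcal/mol gives -19.7 kcal/mol, which is the value computed at ωB97M-V/def2-TZVP to the tenth.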